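The bonds that have to be broken and made are named by the atom labels of the reaction: `C[C:2]1=[C:9](Oc2ccccc2)[C@H:4]2CC[C@@H:3]1[C:1]2=[O:5]>>C[C:2]1=[CH:3]CC[CH:4]=[C:9]1Oc1ccccc1.[C-:1]#[O+:5]`. As drawn, from left to right, this step is a cheletropic loss of carbon monoxide from a cyclic ketone to a diene.

Two bonds break, C4-C1 and C3-C1, and both of them end at the carbonyl carbon C1. No new bond joins two atoms that are unbonded in the reactant. The reactant is a bridged bicyclic ketone. C1 carries the double bond to O5 and forms a one-atom bridge between C3 and C4. Each of C3 and C4 bears one hydrogen. Two methylene groups form one link between them. The other link runs through C2 and C9, which share the carbon-carbon double bond of the bicyclic frame; C3 is bonded to C2, and C4 to C9. C2 bears a methyl group, and C9 bears a phenoxy group through its oxygen. C2, C3, C4, C9 and the two methylene carbons make up a six-membered ring, and C1 spans that ring.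

C1 and O5 leave the frame as carbon monoxide, in which C1-O5 rises to a triple bond. What is new in the other product is the pair of double bonds in the six-membered ring: C4-C9 rises to a double bond, C2-C3 rises to a double bond, and C9-C2 drops to a single bond. C3 and C4 each keep one hydrogen and now have no bond to C1, while C2 keeps the methyl group and C9 the phenoxy group.

Counted from the reactant at its lowest located minimum; in this class one molecule passes through the saddle point; all at B3LYP-D3(BJ)/def2-SVP in the gas phase, the geometries and harmonic frequencies too. The energy that vibrations keep at absolute zero, the zero-point energy, differs between starting point and saddle point: that difference is added. This reaction's barrier: 33.8 kcal/mol in electronic energy, 31.2 kcal/mol with zero-point energy; the correction is -2.6 kcal/mol. Four in five of 383 counted reactions of the class show a correction from -2.8 kcal/mol to -2.3 kcal/mol, median -2.5 kcal/mol. A margin of 0.3 kcal/mol around the electronic barrier less 2.5 kcal/mol took in at least four in five of these reactions: keep it for a further reaction. Here: 31.3 kcal/mol with the median correction, 31.2 kcal/mol by the calculation: 0.1 kcal/mol apart, inside the margin.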